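Let us put the step on the board: `c1(/[CH:7]=[N:1]\c2ccc(cc2)F)ccc(-c2ccc(Cl)cc2)s1.C/[CH:3]=[CH:10]/[N:6]1CCC[C@H]1[C:8](=O)[OH:2]>>[CH:10](/[C@H:3]([C@H:7](c1ccc(s1)-c1ccc(Cl)cc1)[NH:1]c1ccc(F)cc1)C)=[N+:6]1/CCC[C@H]1[C:8]([O-:2])=O`.

At first sight the forecaster pictured one event, in which C3 would add to C7 and the acid would hand H2 to N1. The forecaster thought that the thiophene ring would donate into C7 and that the fluorophenyl ring would lower the basicity of N1. It judged the imine to be a weak electrophile and only a modest base, and it thought the enamine a strong donor. It reasoned that charge separation would be poorly rewarded in the gas phase. It argued that a bare negative charge on N1 should be avoided. It expected the proton to be close to the midpoint of its transfer. The forecaster thought that N1 would become more basic as C7 changed hybridisation. It judged that H2 should have left O2 substantially and that H2 should not be fully bound to N1. It expected a stretched H2-O2 bond and an N1-H2 distance slightly longer than that. For the barrier, the forecaster assumed that no entropy penalty would apply. It reasoned that attraction between the acid and the imine would win back much of the intrinsic cost, and it thought that contact between the large ring surfaces would add to that. It concluded that association should offset much of the cost of the step.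

Now we read the drawn structures ourselves. The step is an addition of a proline enamine to an imine. The substrate has N1 double-bonded to C7, with a thiophene ring on C7 and a fluorophenyl ring on N1. The propanal proline enamine has a double bond between C3 and C10, and C10 is bonded to N6, the nitrogen of a five-membered ring. That ring carries the carboxylic acid, where H2 is bonded to O2. Two bonds form, C7-C3 and N1-H2, and H2-O2 breaks. C10-C3 and N1-C7 each drop to a single bond, and N6-C10 becomes double. In the product, N6 carries a positive formal charge and O2 a negative one.

We want heights now, and for those gas-phase electronic energy is meant, measured from the isolated molecules. The origin of geometries and energies is the neural network potential OrbMol v2. We ask how high the saddle point stands, and the computation returns a 9.5 kcal/mol barrier. The blind forecast of 6.0 kcal/mol for the barrier came out 3.5 kcal/mol too low. The step as drawn comes with a reaction energy of -11.1 kcal/mol, between the isolated, relaxed molecules of the two sides. The path was followed from a single starting conformer.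

Let us look at the geometry. Take the new carbon-carbon bond: the saddle point has C7-C3 of length 2.24 Å at the saddle point, and the product has C7-C3 measuring 1.56 Å at the end of the path. The Wiberg bond orders stem from GFN2-xTB. On the enamine side, the transition state shows C10-C3 with a bond order of 1.41 in the transition state and N6-C10 with a bond order of 1.39. On the imine side we read C7-C3 with a bond order of 0.31 and N1-C7 with a bond order of 1.36. The carboxyl group has O2-C8 with a bond order of 1.43. The two bonds of the proton show H2-O2 with a bond order of 0.10 and N1-H2 with a bond order of 0.79.

That leaves the proton's distances. In the reactant we find H2-O2 at 0.99 Å at the reactant end of the path. The saddle point has H2-O2 at 1.61 Å at the saddle point. The forecast of 1.22 Å for H2-O2 ended up 0.39 Å too short. On the nitrogen side, the product has an N1-H2 distance of 1.02 Å at the path's end, and the saddle point has an N1-H2 separation of 1.06 Å in the transition state. The forecast of 1.30 Å for N1-H2 turned out 0.24 Å too long. The potential approximates ωB97M-V/def2-TZVPD. A shift fitted to DFT on like steps lowered the energy of the saddle point by three tenths of a kcal/mol. The electronic energies contain no zero-point energy, and a hydrogen moves in this step.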